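What can be said about this barrier before anything is computed for this molecule? The structures come before the numbers. The reactant `N[C:7](N)([NH:2][CH3:6])[CH3:3]` has a central carbon, C7, that carries two amino groups, the methyl carbon C3 and the nitrogen N2. N2 in turn bears the methyl carbon C6, and H6 is one of the hydrogens on C6. The products are `N[C-:7](N)[NH+:2]=[CH2:6]` and methane, `[CH4:3]`. Reading one side against the other, C7-C3 breaks, C6-H6 breaks and C3-H6 forms. The departing carbon C3 picks up a hydrogen from the other side of N2. The first product is drawn with a negative formal charge on C7, a positive one on N2 and a double bond from N2 to C6.

What does one have to know to borrow a number from related reactions? To begin with, what makes them related, and how many there are. The class is defined by the bonds that form, break and change their bond order (C3-H6 forms, C7-C3 and C6-H6 break, and C7-N2 changes its bond order), by one reactant molecule and by the RGD1 data set, computed anew at B3LYP-D3(BJ)/def2-SVP; nothing else is shared by rule. The numbers of the class are counted over 43 of the reactions of this class from the RGD1 data set that we have computed anew, each with a path of our own that joins its two ends.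

Before a borrowed number is trusted, a convention for the energies is needed: unless something else is named, an energy here is an electronic energy at ωB97M-V/def2-TZVP on geometries from B3LYP-D3(BJ)/def2-SVP in the gas phase, and a barrier is counted from the minimum at the reactant end of the path. How close does such borrowing come among the members themselves? The test over them yields a mean absolute error of 5.2 kcal/mol for the card's own estimate of the barrier in electronic energy (the median of the other members), each member left out in turn.

Where, then, does the anchor lie? The counted reactions have a median barrier of the class of 83.9 kcal/mol in electronic energy above the minimum at the reactant end of the path. Toward the upper end of the spread stands a 90th-percentile barrier of the class of 90.5 kcal/mol.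

What does that give for the present molecule, once it is itself taken out of the count? Here the class card's estimate of 84.1 kcal/mol for the barrier in electronic energy above the minimum at the reactant end of the path at ωB97M-V/def2-TZVP//B3LYP-D3(BJ)/def2-SVP in the gas phase, made without this reaction, came out 6.2 kcal/mol too high. The estimate is a borrowed figure and not a calculation of this reaction. The reaction's own saddle point gives a 77.9 kcal/mol barrier in electronic energy above the minimum at the reactant end of the path at ωB97M-V/def2-TZVP//B3LYP-D3(BJ)/def2-SVP in the gas phase. How do the two ends of the path compare? The calculation finds a reaction energy of 51.4 kcal/mol in electronic energy between the minima at the two ends of the path at ωB97M-V/def2-TZVP//B3LYP-D3(BJ)/def2-SVP in the gas phase.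

Can the geometry of the saddle point be borrowed in the same way? Take the breaking carbon-carbon bond. Its spread runs from a 10th-percentile C7-C3 length of 2.18 Å at the transition states of the class to a 90th-percentile C7-C3 length of 2.70 Å. For this molecule, the class card's estimate of 2.60 Å for C7-C3 at the transition state, made without this reaction, came out 0.02 Å too short. The optimised saddle point has C7-C3 at 2.62 Å at the transition state.

Next the hydrogen that moves. On the side it leaves, the counted saddle points show a median C6-H6 length of 1.36 Å at the transition states of the class, and the class card's estimate of 1.35 Å for C6-H6 at the transition state, made without this reaction, came out 0.01 Å too short. On the side it joins there is a 90th-percentile C3-H6 length of 1.53 Å at the transition states of the class, and the class card's estimate of 1.47 Å for C3-H6 at the transition state, made without this reaction, came out 0.03 Å too short. In the computed structure the hydrogen stands with C6-H6 at 1.36 Å at the transition state and C3-H6 at 1.50 Å.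

A length alone does not say how far a bond has changed, and for that a second convention is needed: bond orders are Wiberg bond orders in the IAO basis, at B3LYP-D3(BJ)/def2-SVP. Which of the three bonds has come furthest? By that measure C7-C3 is further along than C3-H6 at the transition state, and C7-C3 is further along than C6-H6 at the transition state. Where along the path does the saddle point stand? By the calculation, this is a central transition state.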